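What happens to the bonds in this step, and how high is its barrier?

Look at the groups on the labelled atoms of the step as drawn, `C[C:3](=O)[C@H:7](O)C[CH:5]=[CH2:2]>>C[C:3](=O)[CH2:2][C@@H:5]1C[C@H:7]1O`. Steps of two public data sets, computed anew, with the same pattern of forming, breaking and order-changing bonds between the same elements make up its class. The reactant, `[CH2:2]=[CH:5]C[C@@H:7](O)[C:3](C)=O`, is an open chain of six carbons: a ketone with a hydroxyl group on the carbon next to its carbonyl and a terminal alkene at the other end. C3 is the carbonyl carbon, and it bears the oxygen, a methyl group and C7. C7 bears the hydroxyl group, one hydrogen and a methylene group, and that methylene links it to C5. C5 and C2 are the two carbons of the terminal double bond: C5 bears one hydrogen and the methylene, and C2 bears two hydrogens. The reactant has no ring.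

Four labelled atoms take part. C7-C3 breaks, which takes the carbonyl carbon off C7, and C3 gains a new partner through the new bond C3-C2. C7-C5 forms as well. The double bond C5-C2 drops to a single bond. At the saddle point C7, C3, C2 and C5 form a ring of four atoms.

C7 and C5 are already linked through the methylene, so the new bond closes a ring of three carbons. The product, `C[C:3](=O)[CH2:2][C@@H:5]1C[C@H:7]1O`, is a cyclopropanol: C7 keeps its hydroxyl group and its hydrogen in the ring, and C5 carries C2, now a methylene attached to the carbonyl carbon C3. The drawing fixes the configuration at C7 in both structures and at C5 in the product.

Electronic energies in the gas phase, barriers from the minimum at the reactant end of the path; both levels on geometries from B3LYP-D3(BJ)/def2-SVP. This step's barrier reads 73.9 kcal/mol at B3LYP/def2-SVP and 73.1 kcal/mol at B3LYP-D3(BJ)/def2-SVP, a move by -0.8 kcal/mol. In its class, 256 steps computed alike, the same change comes to -0.5 kcal/mol in the median and to between -1.8 kcal/mol and +0.2 kcal/mol in eight of ten: this step lies inside that span. Between B3LYP/def2-SVP and B3LYP-D3(BJ)/def2-SVP the class's median move is small, -0.5 kcal/mol: on a next step of this class computed alike it is the allowance that counts: 1.3 kcal/mol around the barrier at B3LYP/def2-SVP with the median added, as in eight of ten or more of these steps. For this step the sum is 73.4 kcal/mol and the barrier at B3LYP-D3(BJ)/def2-SVP 73.1 kcal/mol: 0.3 kcal/mol apart, within the allowance; without the median added the miss is 0.8 kcal/mol; this step is itself among the 256 steps counted.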